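Which bonds have to be made and broken in `N#Cc1ccc(/[N:8]=[CH:3]/[C:4]2=[C:7]([CH3:2])CCC2)cc1>>N#Cc1ccc([NH:8]/[CH:3]=[C:4]2/CCC[C:7]2=[CH2:2])cc1`?

H2-N8 is the bond to make and H2-C2 is the bond to break. As drawn, from left to right, this step is a [1,5] sigmatropic shift of hydrogen from a methyl group, cis to the imine carbon and facing the lone pair of nitrogen, to the nitrogen of a 1-azadiene, giving a dienamine.

Start with the left-hand molecule. It is a cyclopentene, a five-membered carbon ring with one double bond, and its two alkene carbons carry a methyl group and an imine group. The imine nitrogen, N8, bears a phenyl ring with a cyano group para to it, and it has no hydrogen on this side. C2 is the methyl carbon, and H2 is one of its three hydrogens. H2 is bonded to one end of the five-atom chain C2, C7, C4, C3, N8 on the left and to the other end on the right.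

Along that chain the drawing of the double bonds changes as well. C7-C4 drops to a single bond, and C2-C7 rises to a double bond. C3-N8 drops to a single bond, and C4-C3 rises to a double bond.

The right-hand molecule is the dienamine. Its five-membered carbon ring holds no double bond inside the ring, and two neighbouring ring carbons each carry an exocyclic double bond. C2 is a terminal methylene carbon here, and N8 is an amine nitrogen bearing the former H2. Both molecules are neutral, with no formal charge on any atom.

The class is one in which one molecule becomes another; a reaction energy here is the product side's energy less the reactant side's, taken between the reactant and the product, each at its lowest located minimum; the level is B3LYP-D3(BJ)/def2-SVP in the gas phase, for geometries and harmonic frequencies too. The electronic reaction energy of this step, 4.2 kcal/mol, becomes 5.2 kcal/mol with zero-point energy: the correction amounts to +1.0 kcal/mol. Zero-point energy is what vibrations hold even at absolute zero; as many molecules leave as entered, and what changes is how stiff the vibrations are. For the 14,077 computed steps of whatever class in which one molecule becomes another, the largest with 26 non-hydrogen atoms, 0.0 kcal/mol is the median correction, and from -0.9 kcal/mol to +1.8 kcal/mol lie four in five; a step of an unknown class can go by its electronic reaction energy alone, give or take 1.8 kcal/mol. In this class by itself 71 steps are counted: a median correction of +0.9 kcal/mol, with four in five from +0.8 kcal/mol to +1.2 kcal/mol; the step told here stands inside that range. The reaction energy with zero-point energy of a further step of this class is estimated by its electronic reaction energy plus 0.9 kcal/mol, the margin being 0.3 kcal/mol (how far that range reaches from its median); a margin here is on the correction alone, not on the reaction energy's own accuracy. Worked on this step, the rule by the count of molecules keeps 4.2 kcal/mol; computed: 5.2 kcal/mol; 1.0 kcal/mol apart, inside the count's margin of 1.8 kcal/mol. The class's rule on this step: 4.2 kcal/mol plus 0.9 kcal/mol gives 5.1 kcal/mol, 0.1 kcal/mol from the computed 5.2 kcal/mol, inside the class's margin of 0.3 kcal/mol; here the class's rule comes nearer.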